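Look at the two molecules as they are drawn before you think about any energy. The first, `CC(=O)[CH:3]=[N+:5]=[N-:8]`, has an acetyl group on C3, and C3 carries the chain of two nitrogens, N5 with a formal positive charge and the terminal N8 with a formal negative one. The second, `C[C:2](C=O)=[CH2:9]`, is an alkene: C2 bears a methyl group and an aldehyde group, while C9 is a plain methylene end.

What has to happen to reach `CC(=O)[C@@H:3]1[N:5]=[N:8][CH2:9][C@:2]1(C)C=O`? Two bonds form: C3-C2 is a new bond, and N8-C9 is a new bond. C3-N5 drops to a single bond, and C2-C9 drops to a single bond. You can also read off the product that C3 and C2 are now both stereocentres, sitting next to each other with the acetyl group on one and the methyl and aldehyde groups on the other. At the saddle point the reacting atoms C3, N5, N8, C9 and C2 form a ring of five atoms.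

Now you need a convention before any energy is named: the level is B3LYP-D3(BJ)/def2-SVP in the gas phase and the energies are given in electronic energy, unless something else is named; a barrier is counted from the separated molecules. The saddle point and the minima on both sides were optimised at that level, and every other level is a single point on those structures.

How high is the barrier, and how does the number depend on the level named beside it? As the calculation has it, with the saddle point and the minima on both sides kept as optimised at B3LYP-D3(BJ)/def2-SVP, the barrier in electronic energy above the separated molecules in the gas phase comes to 15.2 kcal/mol at B3LYP-D3(BJ)/def2-SVP, 13.7 kcal/mol at B3LYP-D3(BJ)/6-31G(d) and 19.7 kcal/mol at ωB97M-V/def2-TZVP.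

And what does the step give back once the ring is closed? At the geometry's own level the result is a reaction energy of -19.7 kcal/mol in electronic energy between the separate, relaxed molecules of the two sides at B3LYP-D3(BJ)/def2-SVP in the gas phase. Keeping that method with the other basis set, you get a reaction energy of -22.4 kcal/mol in electronic energy between the separate, relaxed molecules of the two sides at B3LYP-D3(BJ)/6-31G(d)//B3LYP-D3(BJ)/def2-SVP in the gas phase. The third level yields a reaction energy of -26.0 kcal/mol in electronic energy between the separate, relaxed molecules of the two sides at ωB97M-V/def2-TZVP//B3LYP-D3(BJ)/def2-SVP in the gas phase.

Now set the barriers against the geometry's own level, in the same order. You find that going from B3LYP-D3(BJ)/def2-SVP to B3LYP-D3(BJ)/6-31G(d)//B3LYP-D3(BJ)/def2-SVP, in electronic energy in the gas phase, lowers the barrier, counted from the separated molecules, by 1.5 kcal/mol. For the remaining level, going from B3LYP-D3(BJ)/def2-SVP to ωB97M-V/def2-TZVP//B3LYP-D3(BJ)/def2-SVP, in electronic energy in the gas phase, raises the barrier, counted from the separated molecules, by 4.5 kcal/mol.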